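Question: how does the barrier of the step `[O:5]=[CH2:3].C[CH2:8][NH:4]NN>>C[CH2:8][O:5][CH2:3][NH:4]NN` depend on the level of theory at which the energy is evaluated?

At the saddle point the reacting atoms C3, N4, C8 and O5 form a ring of four atoms, and every bond that changes lies in it. The two partners are `[O:5]=[CH2:3]` and `C[CH2:8][NH:4]NN`. In the amine partner the methylene carbon C8 of the ethyl group is bonded to N4, which carries the chain of two further nitrogen atoms. In the product `C[CH2:8][O:5][CH2:3][NH:4]NN` the ethyl group stands on oxygen. C3-N4 forms and C8-O5 forms, while C8-N4 breaks. C3-O5, drawn double in the aldehyde, drops to a single bond. The net result places the unit C3-O5 between N4 and C8.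

The saddle point and the minima on both sides were optimised at B3LYP-D3(BJ)/def2-SVP in the gas phase; every other energy is a single point on those structures. What does each of the other levels do to the barrier, and how high is the barrier at each of them?

A convention is needed for the energies: barriers are counted from the separated molecules; unless something else is named they are given in electronic energy, in the gas phase, at B3LYP-D3(BJ)/def2-SVP.

The shifts come before the barriers. With the same basis set kept, in electronic energy in the gas phase, the change from B3LYP-D3(BJ)/def2-SVP to B3LYP/def2-SVP//B3LYP-D3(BJ)/def2-SVP raises the barrier, counted from the separated molecules, by 4.1 kcal/mol. For the remaining level, in electronic energy in the gas phase, the change from B3LYP-D3(BJ)/def2-SVP to ωB97M-V/def2-TZVP//B3LYP-D3(BJ)/def2-SVP raises the barrier, counted from the separated molecules, by 5.9 kcal/mol.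

Now the barriers themselves, in the same order of levels. At the geometry's own level the calculation finds a 54.5 kcal/mol barrier in electronic energy above the separated molecules at B3LYP-D3(BJ)/def2-SVP in the gas phase. The single point that comes next yields a 58.6 kcal/mol barrier in electronic energy above the separated molecules at B3LYP/def2-SVP//B3LYP-D3(BJ)/def2-SVP in the gas phase. The remaining single point yields a 60.5 kcal/mol barrier in electronic energy above the separated molecules at ωB97M-V/def2-TZVP//B3LYP-D3(BJ)/def2-SVP in the gas phase.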